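In `CO[C:6]1=[C:7](C)[C@@H:5]2[O:2][C:4](=O)[C@@:9]1(F)[CH:11]=[CH:1]2>>O=[C:4]=[O:2].CO[c:6]1[c:9](F)[cH:11][cH:1][cH:5][c:7]1C` the fluorine sits on C9, a reacting carbon that also carries C4, the carbonyl carbon of a cyclic ester. The other reacting carbon, C5, carries one hydrogen and the ring oxygen O2. Next to C9 stands C6, which bears the methoxy group; next to C5 stands C7, which bears the methyl group. C6 and C7 are joined by a double bond. Three short chains link C9 to C5 in the reactant: C6 and C7 on one side, the alkene carbons C11 and C1, each with one hydrogen, on another, and C4 with O2 on the third. The reaction cuts out that third chain: C9-C4 breaks and C5-O2 breaks. O2-C4 rises to a double bond, and C4 leaves with its two oxygens as carbon dioxide. What is new in the other product is the benzene ring through C9, C11, C1, C5, C7 and C6, in which C9 bears the fluorine as its one outside group and C5 its hydrogen.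

We have computed 47 reactions of this reaction's class ourselves and counted them into a card (the numbers of one class's reactions, counted together); as drawn, each of them is a retro-Diels-Alder loss of carbon dioxide from the bicyclic adduct of a 2-pyrone and an alkyne; they all start from the adduct of 2-pyrone, or a 2-pyrone with one group at position 3, 4, 5 or 6, and a disubstituted alkyne; in all they have 11 to 15 non-hydrogen atoms. The level is ωB97M-V/def2-TZVP//B3LYP-D3(BJ)/def2-SVP in the gas phase, the energies are electronic, and a barrier counts from the minimum at the reactant end of the path. The card's barriers have a median of 19.2 kcal/mol; eight of ten lie between 16.9 kcal/mol and 21.3 kcal/mol. How far the median of the others carries as an estimate, the members show: left out in turn and given it, they are missed by 1.9 kcal/mol on the mean; for 68% of them it lies within two kcal/mol. The estimate for this reaction is 19.3 kcal/mol: the median of the members beside it. This reaction's own calculation finds a barrier of 17.1 kcal/mol. Of the card's barriers eight in ten fill a range, and this one lies inside it. The estimate stands 2.2 kcal/mol too high, which is about as large as the 1.9 kcal/mol that the card errs by on the mean. At the saddle point, eight of ten of the card's reactions show C9-C4 at 1.67 Å to 1.81 Å; estimate 1.74 Å, calculation 1.70 Å; eight of ten of the card's reactions show C5-O2 at 1.88 Å to 1.96 Å; estimate 1.93 Å, calculation 1.92 Å.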